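`C[C:9](C)=[N:6]/[C:3](N)=[CH:5]/C`

Let us draw the ring of four atoms in which the bonds change at the saddle point: C9, N6, C3 and C5. In the open chain `C[C:9](C)=[N:6]/[C:3](N)=[CH:5]/C` three of its sides are already there. C9 carries two methyl groups and is doubly bonded to N6; N6 is singly bonded to C3; C3 carries the amino group and is doubly bonded to C5, which holds a methyl group and a hydrogen. The fourth side is missing, and closing it gives `C[C:9]1(C)[N:6]=[C:3](N)[CH:5]1C`.

We go round the ring. C9-C5 forms. C9-N6 drops to a single bond. C3-N6 rises to a double bond. C3-C5 drops to a single bond. So one sigma bond is made, two double bonds are given up and one new double bond appears, all within these four atoms.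

Now we need energies, and with them a convention: the level is B3LYP-D3(BJ)/def2-SVP in the gas phase and the energies are given in electronic energy, unless something else is named; a barrier is counted from the minimum at the reactant end of the path. The saddle point and the minima on both sides of it were optimised at that level, and the other two levels are single points on those structures.

That leaves us with questions for the whiteboard. How high is the climb to this four-membered arrangement? How much does the answer move when we change the level and keep the structures? And does the energy of ring closure keep its sign from one level to the next?

We take the shifts before the barriers. For the closure of the ring, going from B3LYP-D3(BJ)/def2-SVP to M06-2X/def2-TZVP//B3LYP-D3(BJ)/def2-SVP, in electronic energy in the gas phase, raises the barrier, counted from the minimum at the reactant end of the path, by 2.2 kcal/mol. For the same closure, going from B3LYP-D3(BJ)/def2-SVP to ωB97M-V/def2-TZVP//B3LYP-D3(BJ)/def2-SVP, in electronic energy in the gas phase, moves the barrier, counted from the minimum at the reactant end of the path, by 0.4 kcal/mol, which counts as about the same.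

Next the barriers themselves, in the same order of levels: with the saddle point and the minima on both sides kept as optimised at B3LYP-D3(BJ)/def2-SVP, the barrier in electronic energy above the minimum at the reactant end of the path in the gas phase comes to 33.4 kcal/mol at B3LYP-D3(BJ)/def2-SVP, 35.6 kcal/mol at M06-2X/def2-TZVP and 33.8 kcal/mol at ωB97M-V/def2-TZVP.

The reaction energies get a paragraph of their own. At the geometry's own level the calculation gives a reaction energy in electronic energy between the minima at the two ends of the path at B3LYP-D3(BJ)/def2-SVP in the gas phase that comes to 0.3 kcal/mol. Next it gives a reaction energy in electronic energy between the minima at the two ends of the path at M06-2X/def2-TZVP//B3LYP-D3(BJ)/def2-SVP in the gas phase that comes to -1.4 kcal/mol. For the remaining level it gives a reaction energy in electronic energy between the minima at the two ends of the path at ωB97M-V/def2-TZVP//B3LYP-D3(BJ)/def2-SVP in the gas phase that comes to -3.6 kcal/mol.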